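We start with the bonds we have to make and break, and all of them can be read from this drawing: `COC(=O)C[N+:9](=[CH2:7])[O-:4].c1cncc([C:8]#[CH:2])c1>>COC(=O)C[N:9]1[CH2:7][C:8](c2cccnc2)=[CH:2][O:4]1`. Two bonds form, C7-C8 and O4-C2. Read from the drawing, no bond breaks outright. C7-N9 drops to a single bond, and C8-C2 goes from a triple bond to a double bond.

Let us look at the partners on the board. On the left, N9 carries a formal positive charge and O4 a formal negative charge. C7 is a methylene end, doubly bonded to N9, and N9 also bears a chain that ends in the methyl ester group. On the right, C8 bears the pyridine ring, and C2 is the terminal alkyne carbon with its hydrogen. In the product, both formal charges are gone, and N9, C7, C8, C2 and O4 make up a five-membered ring.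

As drawn, from left to right, this step is a 1,3-dipolar cycloaddition of a nitrone to an alkyne.

At the saddle point, the reacting atoms form a ring of five atoms. Now we have our questions. How high is that saddle point? How large is the energy of the whole step? And how far do those numbers differ from level to level?

The saddle point and the minima on both sides were optimised at B3LYP-D3(BJ)/def2-SVP, and every further level we write up is a single point on those geometries. Here the level is B3LYP-D3(BJ)/def2-SVP in the gas phase, energies are told in electronic energy and a barrier is measured from the separated molecules, save where something else is named.

Our opening entry for the climb is a 4.5 kcal/mol barrier at B3LYP-D3(BJ)/def2-SVP in the gas phase, in electronic energy, above the separated molecules. Beside it, for the whole step, we write a -54.3 kcal/mol reaction energy at B3LYP-D3(BJ)/def2-SVP in the gas phase, in electronic energy, between the separate, relaxed molecules of the two sides.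

Now we leave the geometries as they stand, and a single point on them gives a 14.0 kcal/mol barrier at B3LYP/def2-SVP//B3LYP-D3(BJ)/def2-SVP in the gas phase, in electronic energy, above the separated molecules. For the whole step, we now write a -44.9 kcal/mol reaction energy at B3LYP/def2-SVP//B3LYP-D3(BJ)/def2-SVP in the gas phase, in electronic energy, between the separate, relaxed molecules of the two sides. Set against B3LYP-D3(BJ)/def2-SVP, B3LYP/def2-SVP//B3LYP-D3(BJ)/def2-SVP raises the barrier, counted from the separated molecules, by 9.5 kcal/mol; both barriers are in electronic energy in the gas phase.

One further single point on the same geometries gives a 7.6 kcal/mol barrier at ωB97X-D/def2-SVP//B3LYP-D3(BJ)/def2-SVP in the gas phase, in electronic energy, above the separated molecules. The entry for the whole step is a -59.1 kcal/mol reaction energy at ωB97X-D/def2-SVP//B3LYP-D3(BJ)/def2-SVP in the gas phase, in electronic energy, between the separate, relaxed molecules of the two sides. Set against B3LYP-D3(BJ)/def2-SVP, ωB97X-D/def2-SVP//B3LYP-D3(BJ)/def2-SVP raises the barrier, counted from the separated molecules, by 3.1 kcal/mol; both barriers are in electronic energy in the gas phase. Outside that comparison, ωB97M-V/def2-TZVP, which benchmarks usually find more accurate, gives this step a barrier of 10.6 kcal/mol and a reaction energy of -53.7 kcal/mol on the same geometries.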